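Let us put the bonds on the board: in `CC[S@@:8]([CH2:2][CH3:4])=[N:5]S(=O)(=O)c1ccc(F)cc1>>[CH2:4]=[CH2:2].CC[S:8][NH:5]S(=O)(=O)c1ccc(F)cc1`, H4-N5 has to form, while H4-C4 and C2-S8 have to break. That makes one new bond and two lost ones, and the two lost ones both lie along a single ethyl arm. Reading along that arm, S8 carries C2, C2 carries C4, and C4 carries H4. S8 is also double-bonded to N5 as drawn. On the right-hand side the former H4 stands on N5, S8-N5 drops to a single bond, and C4-C2 rises to a double bond. C2 and C4 leave as ethene. The second ethyl group stays on S8, and the sulfonyl group, with its fluorine-bearing benzene ring, stays on N5. Neither of these has a bond on our list.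

As drawn, from left to right, this step is a syn elimination of a sulfilimine over five centres, the nitrogen taking the beta hydrogen, giving an alkene and a sulfenamide.

We have the saddle point and the minima on both sides as optimised at B3LYP-D3(BJ)/def2-SVP, in gas phase. Three further levels, M06-2X/6-311+G(d,p), ωB97M-V/def2-TZVP and ωB97X-D/def2-TZVP, enter as single points on those geometries. So we have questions for the board. How high does the saddle point stand above the reactant? How far does that number differ from level to level? And where do the two sides of the equation stand at each level?

From here on, what follows is electronic energy at B3LYP-D3(BJ)/def2-SVP in the gas phase, with each barrier counted from the reactant at its lowest located minimum, wherever nothing else is named.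

We take the shifts before the barriers themselves. In electronic energy in the gas phase, the change from B3LYP-D3(BJ)/def2-SVP to M06-2X/6-311+G(d,p)//B3LYP-D3(BJ)/def2-SVP raises the barrier, counted from the reactant at its lowest located minimum, by 5.9 kcal/mol. Next on the board, in electronic energy in the gas phase, the change from B3LYP-D3(BJ)/def2-SVP to ωB97M-V/def2-TZVP//B3LYP-D3(BJ)/def2-SVP raises the barrier, counted from the reactant at its lowest located minimum, by 11.6 kcal/mol. Third on the board, in electronic energy in the gas phase, the change from B3LYP-D3(BJ)/def2-SVP to ωB97X-D/def2-TZVP//B3LYP-D3(BJ)/def2-SVP raises the barrier, counted from the reactant at its lowest located minimum, by 10.9 kcal/mol.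

Now we write the barriers in a row, in the same order, beginning from the level of the geometries. The calculation has a barrier that comes to 23.2 kcal/mol in electronic energy above the reactant at its lowest located minimum at B3LYP-D3(BJ)/def2-SVP in the gas phase. Next to it goes a barrier that comes to 29.1 kcal/mol in electronic energy above the reactant at its lowest located minimum at M06-2X/6-311+G(d,p)//B3LYP-D3(BJ)/def2-SVP in the gas phase. Then comes a barrier that comes to 34.8 kcal/mol in electronic energy above the reactant at its lowest located minimum at ωB97M-V/def2-TZVP//B3LYP-D3(BJ)/def2-SVP in the gas phase. The row closes with a barrier that comes to 34.1 kcal/mol in electronic energy above the reactant at its lowest located minimum at ωB97X-D/def2-TZVP//B3LYP-D3(BJ)/def2-SVP in the gas phase.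

What remains is the second row, for ethene and the sulfenamide `CCSNS(=O)(=O)c1ccc(F)cc1` set against the sulfilimine `CCS(CC)=NS(=O)(=O)c1ccc(F)cc1`. The calculation assigns the step a 1.5 kcal/mol reaction energy in electronic energy between the separate, relaxed molecules of the two sides at B3LYP-D3(BJ)/def2-SVP in the gas phase. Beside it we write a 0.8 kcal/mol reaction energy in electronic energy between the separate, relaxed molecules of the two sides at M06-2X/6-311+G(d,p)//B3LYP-D3(BJ)/def2-SVP in the gas phase. Then comes a 7.3 kcal/mol reaction energy in electronic energy between the separate, relaxed molecules of the two sides at ωB97M-V/def2-TZVP//B3LYP-D3(BJ)/def2-SVP in the gas phase. The last entry is a 7.3 kcal/mol reaction energy in electronic energy between the separate, relaxed molecules of the two sides at ωB97X-D/def2-TZVP//B3LYP-D3(BJ)/def2-SVP in the gas phase.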